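Which groups sit on the reacting atoms as drawn? In `C[B:2](C)[CH2:7][C:5](C(F)(F)F)=[O:1]`, boron B2 carries two methyl groups and the methylene carbon C7. C7 joins boron to the carbonyl carbon C5, which bears O1 by a double bond and also carries a trifluoromethyl group. The other side of the reaction is `C[B:2](C)[O:1][C:5](C(F)(F)F)=[CH2:7]`.

As drawn, from left to right, this step is a 1,3-shift of boron from carbon to oxygen in an alpha-boryl ketone.

How are the reacting atoms linked at the start? They form an open chain, B2-C7, C7-C5, C5-O1, with boron at one end and oxygen at the other. The drawing has no bond between B2 and O1. Boron has three neighbours, all of them carbon, and O1 has C5 as its one neighbour. Neither drawn molecule has a ring or a formal charge.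

Which bonds change? Four of them do, all along this set of atoms. B2-C7 breaks and B2-O1 forms, which leaves boron bonded to oxygen and to its two methyl groups. C7-C5 rises to a double bond, which makes C7 a terminal methylene end. C5-O1 drops to a single bond, and O1 now links C5 to boron.

What is left untouched? The two methyl groups stay on B2, the trifluoromethyl group stays on C5, and both hydrogens stay on C7. Reactant and product hold the same atoms, and C5 has the same three neighbours on both sides of the reaction.

How high is the barrier to this change?

On geometries from B3LYP-D3(BJ)/def2-SVP throughout: electronic energies in the gas phase, with barriers from the reactant at its lowest located minimum. This step's barrier reads 16.6 kcal/mol at B3LYP-D3(BJ)/def2-SVP and 18.2 kcal/mol at B3LYP-D3(BJ)/def2-TZVP, a move by +1.6 kcal/mol. The class's own record, 50 steps computed alike: a median move of +1.4 kcal/mol, eight of ten from +0.7 kcal/mol to +1.7 kcal/mol: this step lies inside that span. What to allow for on a next step of this class computed alike: 0.7 kcal/mol around the barrier at B3LYP-D3(BJ)/def2-SVP with the class's median added, as in eight of ten or more of these steps. For this step too the sum came within the allowance: 18.0 kcal/mol, 0.2 kcal/mol from its barrier at B3LYP-D3(BJ)/def2-TZVP; taken as it is, the barrier at B3LYP-D3(BJ)/def2-SVP misses that at B3LYP-D3(BJ)/def2-TZVP by 1.6 kcal/mol; this step is one of the 50 steps counted.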